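I look at the drawing first. `Cl[C:1]([CH:2]=[CH2:8])=[CH2:6].O=[N+]([O-])/[CH:9]=[CH:7]/C(F)(F)F>>O=[N+]([O-])[C@H:9]1[CH2:6][C:1](Cl)=[CH:2][CH2:8][C@@H:7]1C(F)(F)F` is the chloro member, and the methyl member has `[CH2:8]=[CH:2][C:1](=[CH2:6])C` in place of `[CH2:8]=[CH:2][C:1](=[CH2:6])Cl`. The partner is the same in both, `O=[N+]([O-])/[CH:9]=[CH:7]/C(F)(F)F`. A nitro group sits on C9 and a trifluoromethyl group sits on C7. Both of those carbons are reacting atoms. In the four-carbon chain, C6 and C8 are the ends, and C1 and C2 are the inner carbons. C8-C7 forms. C6-C9 forms. So a ring of six atoms closes. C2-C1 rises to a double bond, and C1-C6, C8-C2 and C7-C9 each drop to a single bond.

The one change is the group on C1: chlorine in one member, methyl in the other. C1 forms no new bond itself. It stands next to C6, and C6 gains a bond.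

What would that change do? The forecaster reasoned that the two groups on the partner would make it very electron-poor. The forecaster argued that the barrier would depend on how well the diene gives electron density from C6 and C8 to that partner. The forecaster thought the methyl group should be a mild donor that makes both ends better nucleophiles. It expected the inductive pull of chlorine to outweigh what its lone pairs could give. The forecaster concluded that the chloro diene would be the weaker nucleophile. It assumed that the electronic difference would decide the gap. The forecaster expected the methyl member to have the lower barrier, and it guessed a figure for the gap.

The level is ωB97M-V/def2-TZVP//B3LYP-D3(BJ)/def2-SVP in the gas phase, the energies are given in electronic energy and a barrier is counted from the separated molecules, unless something else is named. On the order of the two members, the blind forecast that the methyl member would have the lower barrier holds: the barrier in electronic energy above the separated molecules at ωB97M-V/def2-TZVP//B3LYP-D3(BJ)/def2-SVP in the gas phase for the chloro member, 13.2 kcal/mol, is higher than that for the methyl member, 11.1 kcal/mol. The blind forecast of 1.5 kcal/mol for the gap by which the methyl member would lie below the other, both barriers taken in electronic energy above the separated molecules at ωB97M-V/def2-TZVP//B3LYP-D3(BJ)/def2-SVP in the gas phase, came out 0.6 kcal/mol too small, which counts as a hit. I note the difference and move on: the barrier in electronic energy above the separated molecules at ωB97M-V/def2-TZVP//B3LYP-D3(BJ)/def2-SVP in the gas phase of the chloro member lies 2.1 kcal/mol above that of the methyl member.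

Now the two saddle points. By bond order is meant the Wiberg bond order in the IAO basis, by charge the IAO charge, at B3LYP-D3(BJ)/def2-SVP. The group stands on C1. C1 is bonded to C6. The bond I ask about next is C6-C9. C6-C9 at the transition state of the methyl member, 2.36 Å, is longer than that bond at the transition state of the chloro member, 2.32 Å. The other new bond is C8-C7. C8-C7 at the transition state of the methyl member, 2.21 Å, is shorter than that bond at the transition state of the chloro member, 2.26 Å.

Now each member on its own. In the chloro member, C8-C7 at the transition state of the chloro member, 2.26 Å, is shorter than C6-C9, 2.32 Å. For the methyl member, C6-C9 at the transition state of the methyl member, 2.36 Å, is longer than C8-C7, 2.21 Å. The transition state is early in both members.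

I check the four reacting carbons next: the two members are about the same in the charge on C8, the charge on C6, the charge on C7 and the charge on C9, all at the transition state. Where the step ends I read from the two reaction energies: the reaction energy in electronic energy between the separate, relaxed molecules of the two sides at ωB97M-V/def2-TZVP//B3LYP-D3(BJ)/def2-SVP in the gas phase for the methyl member, -55.7 kcal/mol, and that for the chloro member, -54.9 kcal/mol, are about the same. The calculation carries a second pair of barriers, and the barrier in electronic energy above the separated molecules at B3LYP-D3(BJ)/def2-SVP in the gas phase for the chloro member, 5.7 kcal/mol, is higher than that for the methyl member, 2.9 kcal/mol.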